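The bonds to make and break in `C[S:3][O:8][CH2:5][C:6]#[C:4]c1ccc(C(F)(F)F)cc1>>C[S@@:3](=[O:8])[C:4](c1ccc(C(F)(F)F)cc1)=[C:6]=[CH2:5]` are these: C4-S3 forms and C5-O8 breaks. Let us read along the chain on the left. S3 carries a methyl group and O8, O8 carries C5, C5 carries C6, and C6 is joined to C4 by a triple bond. C4 holds the ring with the trifluoromethyl group on both sides of the arrow. On the right, O8-S3 rises to a double bond and C6-C5 rises to a double bond, while C4-C6 drops from a triple to a double bond. The step drawn here, read from left to right, is a [2,3]-sigmatropic rearrangement of a propargylic sulfenate to an allenyl sulfoxide. At the saddle point the reacting atoms S3, O8, C5, C6 and C4 form a ring of five atoms.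

We have the saddle point and the minima on both sides as optimised at B3LYP-D3(BJ)/def2-SVP, and every other level here is a single point on those geometries. Three questions go on the board. How high is the barrier at each level? What reaction energy does each level give? How far does each barrier differ from the one at the geometry's own level?

For the whole discussion, the level is B3LYP-D3(BJ)/def2-SVP in the gas phase and the energies are given in electronic energy, unless something else is named; a barrier is counted from the reactant at its lowest located minimum. We begin the column with a barrier in electronic energy above the reactant at its lowest located minimum at B3LYP-D3(BJ)/def2-SVP in the gas phase that comes to 21.3 kcal/mol. Beneath it we write a barrier in electronic energy above the reactant at its lowest located minimum at B3LYP/6-31G(d)//B3LYP-D3(BJ)/def2-SVP in the gas phase that comes to 23.2 kcal/mol. The third entry is a barrier in electronic energy above the reactant at its lowest located minimum at B3LYP-D3(BJ)/def2-TZVP//B3LYP-D3(BJ)/def2-SVP in the gas phase that comes to 15.9 kcal/mol. Turning to the next functional name on our list, we find a barrier in electronic energy above the reactant at its lowest located minimum at PBE0-D3(BJ)/def2-TZVP//B3LYP-D3(BJ)/def2-SVP in the gas phase that comes to 16.3 kcal/mol. The final name brings two entries, and the calculation gives a barrier in electronic energy above the reactant at its lowest located minimum at ωB97X-D/def2-SVP//B3LYP-D3(BJ)/def2-SVP in the gas phase that comes to 27.3 kcal/mol. Its partner entry is a barrier in electronic energy above the reactant at its lowest located minimum at ωB97X-D/def2-TZVP//B3LYP-D3(BJ)/def2-SVP in the gas phase that comes to 21.9 kcal/mol.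

Now we look at the two ends of the step, the sulfenate and the allenyl sulfoxide. Our second column opens with a 7.5 kcal/mol reaction energy in electronic energy between the separate, relaxed molecules of the two sides at B3LYP-D3(BJ)/def2-SVP in the gas phase. Beneath it stands an 8.1 kcal/mol reaction energy in electronic energy between the separate, relaxed molecules of the two sides at B3LYP/6-31G(d)//B3LYP-D3(BJ)/def2-SVP in the gas phase. The third entry is a -5.0 kcal/mol reaction energy in electronic energy between the separate, relaxed molecules of the two sides at B3LYP-D3(BJ)/def2-TZVP//B3LYP-D3(BJ)/def2-SVP in the gas phase. We then write down a -5.9 kcal/mol reaction energy in electronic energy between the separate, relaxed molecules of the two sides at PBE0-D3(BJ)/def2-TZVP//B3LYP-D3(BJ)/def2-SVP in the gas phase. The column continues with a 9.7 kcal/mol reaction energy in electronic energy between the separate, relaxed molecules of the two sides at ωB97X-D/def2-SVP//B3LYP-D3(BJ)/def2-SVP in the gas phase. It closes with a -3.0 kcal/mol reaction energy in electronic energy between the separate, relaxed molecules of the two sides at ωB97X-D/def2-TZVP//B3LYP-D3(BJ)/def2-SVP in the gas phase.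

That leaves the third question, and we return to the barriers in the same order. At the top of the list, going from B3LYP-D3(BJ)/def2-SVP to B3LYP/6-31G(d)//B3LYP-D3(BJ)/def2-SVP, in electronic energy in the gas phase, raises the barrier, counted from the reactant at its lowest located minimum, by 1.9 kcal/mol. For the next entry, going from B3LYP-D3(BJ)/def2-SVP to B3LYP-D3(BJ)/def2-TZVP//B3LYP-D3(BJ)/def2-SVP, in electronic energy in the gas phase, lowers the barrier, counted from the reactant at its lowest located minimum, by 5.4 kcal/mol. With the next functional name, going from B3LYP-D3(BJ)/def2-SVP to PBE0-D3(BJ)/def2-TZVP//B3LYP-D3(BJ)/def2-SVP, in electronic energy in the gas phase, lowers the barrier, counted from the reactant at its lowest located minimum, by 5.0 kcal/mol. For the first of the final pair, going from B3LYP-D3(BJ)/def2-SVP to ωB97X-D/def2-SVP//B3LYP-D3(BJ)/def2-SVP, in electronic energy in the gas phase, raises the barrier, counted from the reactant at its lowest located minimum, by 6.0 kcal/mol. For the second, going from B3LYP-D3(BJ)/def2-SVP to ωB97X-D/def2-TZVP//B3LYP-D3(BJ)/def2-SVP, in electronic energy in the gas phase, moves the barrier, counted from the reactant at its lowest located minimum, by 0.6 kcal/mol, which counts as about the same.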